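`[Pd+:3]<-1(<-[P:4](C(C)C)(C(C)C)CC[P:5]1(C(C)C)C(C)C)[C@H:2](C(=O)OC)[CH2:1]c1c(O)cc2NC(=NCCc2c1)NC1CC1`

Next to Pd3 I count P4, P5 and C2. C2 carries a methyl ester, and its neighbour C1 carries a benzene ring with a hydroxyl group, fused to a ring of guanidine type. Here is the step. `[Pd+:3]<-1(<-[P:4](C(C)C)(C(C)C)CC[P:5]1(C(C)C)C(C)C)[C@H:2](C(=O)OC)[CH2:1]c1c(O)cc2NC(=NCCc2c1)NC1CC1>>[PdH+:3]<-1<-2(<-[P:4](C(C)C)(C(C)C)CC[P:5]2(C(C)C)C(C)C)<-[CH:2](=[CH:1]1c1c(O)cc2c(c1)CCN=C(N2)NC1CC1)C(=O)OC` An arrow shows a ligand atom that lends electrons to the metal, and arrows from neighbouring carbons stand for one side-on hold. At the start Pd3 bears bis(diisopropylphosphino)ethane. What is this step? The drawing shows a beta-hydride elimination at cationic palladium. As drawn, Pd3-H1 forms, and C1-H1 breaks; C1 joins Pd3 as part of the bound alkene. It is not drawn, but at the start H1 and C1 are already held by Pd3, an agostic contact. At the start C2 stands across Pd3 from P5, at the end the former H1 from P4, and no rearranged form was calculated. At the end the two groups on the bound alkene stand on opposite sides of the double bond. Where do my numbers come from? The coordinates and energies stem from OrbMol v2, a neural network potential. The system holds one positive charge, and no counterion was included. This is a single step of the cycle, from a complex treated as formed.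

The forecaster had the drawing, the kind of step and a note on the starting form, and no number. It reasoned that the start was already a square-planar cation with the C1-H1 bond leaning into the empty site on Pd3, so much of the reorganisation was paid for and H1 had only to slide from C1 onto the metal. It judged that the electron-rich diphosphine let the metal feed the antibonding orbital of C1-H1, while the positive charge kept the metal hungry for that bond's electrons, and both pointed to a small barrier. It saw the ester on C2 making the new alkene electron-poor and a weaker partner for the cation, though the rich metal could compensate. It gave the aryl group on C1 a little credit for carrying positive character and joining the new alkene, set that against crowding with the isopropyl groups as C1 and C2 rotated into the coordination plane, and dismissed the hydroxyl group as a bystander. Hydride opposite phosphorus did not look comfortable to it, so it placed the end near or slightly above the start and the saddle point fairly late. At that saddle point it pictured Pd3-H1 as almost a full hydride bond and C1-H1 stretched well past its agostic length.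

Now I open the calculation. OrbMol v2 imitates ωB97M-V/def2-TZVPD, and a small network trained at this level on similar steps corrected its electronic energies. I take the energies next. The zero is the starting form, with gas-phase electronic energy, except where stated. I find a saddle point 4.0 kcal/mol above the start in electronic energy. The path was followed from one initial conformer. I also read 3.1 kcal/mol as the free energy of activation at 298 K and one atmosphere (Grimme's treatment of low modes). The correction enters the electronic energy only, and the thermal terms are the potential's own. The second minimum sits 1.0 kcal/mol above the first in electronic energy. In free energy at 298 K the end lies at 1.0 kcal/mol against the start. Zero-point energy is left out of the electronic energies, and a hydrogen moves in this step. My verdict on the energy comes here. The guess for the barrier in electronic energy, 5.5 kcal/mol, lay 1.5 kcal/mol too high.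

I follow the frame of the complex now. At the outset Pd3-C1 is 2.32 Å, at the top 2.29 Å. Pd3-C2 is 2.07 Å at the outset, 2.16 Å at the top and 2.28 Å at the finish. C2-C1 stands at 1.41 Å at the top, against 1.50 Å at the outset and 1.37 Å at the finish. Pd3-P4 goes from 2.25 Å at the outset to 2.33 Å at the top and to 2.37 Å at the finish. Pd3-P5 moves from 2.33 Å through 2.28 Å at the top to 2.24 Å. The angle C1-H1-Pd3 moves from 88° at the top to 70° at the finish. Then I turn to the moving hydrogen. C1-H1 is 1.18 Å at the outset and 1.70 Å at the top. For C1-H1 in the transition state the guess came to 1.48 Å, 0.22 Å too short. At the top Pd3-H1 is 1.59 Å, at the finish 1.58 Å. For Pd3-H1 at the saddle point the guess came to 1.62 Å, 0.03 Å too long.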